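Let us put both reactions on the board, the methylsulfonyl member as `CS(=O)(=O)/[CH:3]=[CH:1]/[CH:4]=[CH2:9].O=[N+]([O-])[C:7]#[C:6]C(F)(F)F>>CS(=O)(=O)[C@@H:3]1[CH:1]=[CH:4][CH2:9][C:6](C(F)(F)F)=[C:7]1[N+](=O)[O-]` and the methyl member as `C/[CH:3]=[CH:1]/[CH:4]=[CH2:9].O=[N+]([O-])[C:7]#[C:6]C(F)(F)F>>C[C@H:3]1[CH:1]=[CH:4][CH2:9][C:6](C(F)(F)F)=[C:7]1[N+](=O)[O-]`. On the alkyne, C7 carries the nitro group and C6 carries the trifluoromethyl group. On the diene, C9 is a bare methylene end, and the other terminus, C3, bears the group we vary. That group is methylsulfonyl in one member and methyl in the other. We have changed nothing else, and we have changed it directly on an atom that gains a bond. Two bonds form, C9-C6 and C3-C7, and the drawn product holds a ring of six atoms. Along the way C4-C1 rises to a double bond, while C9-C4 and C1-C3 each drop to a single bond and C6-C7 drops from a triple to a double bond.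

Let us hear the forecaster who saw only these structures. The forecaster reasoned that the barrier would depend on donation from the diene to this alkyne. It reasoned that methyl would push density into the diene and would narrow the frontier gap. It expected methylsulfonyl to pull density out of C3, the terminus that would have to donate to C7. It also expected the sulfonyl oxygens to repel the nitro oxygens as C3 approached C7. The forecaster concluded that the methyl member would have the lower barrier and that the gap between the members would be clear.

Now the barriers: unless something else is named, an energy here is an electronic energy at ωB97M-V/def2-TZVP on geometries from B3LYP-D3(BJ)/def2-SVP in the gas phase and a barrier is counted from the separated molecules. The blind forecast that the methyl member would have the lower barrier holds: the barrier in electronic energy above the separated molecules at ωB97M-V/def2-TZVP//B3LYP-D3(BJ)/def2-SVP in the gas phase for the methyl member, 6.7 kcal/mol, is lower than that for the methylsulfonyl member, 12.8 kcal/mol. On the size of the gap, the blind forecast of 4.0 kcal/mol for the gap by which the methyl member would lie below the other, both barriers taken in electronic energy above the separated molecules at ωB97M-V/def2-TZVP//B3LYP-D3(BJ)/def2-SVP in the gas phase, came out 2.1 kcal/mol too small. The barrier in electronic energy above the separated molecules at ωB97M-V/def2-TZVP//B3LYP-D3(BJ)/def2-SVP in the gas phase of the methylsulfonyl member lies 6.1 kcal/mol above that of the methyl member.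

We turn to the saddle points, and we need a measure for how far a bond has come: the bond orders are of Wiberg's kind, in the IAO basis, at B3LYP-D3(BJ)/def2-SVP. Where on the path do the two saddle points sit? The transition state is early in both members. The varied group stands on C3. The bond to ask about is then C3-C7, with C9-C6 as its partner at the bare methylene end. Taking the methylsulfonyl member on its own, at the transition state of the methylsulfonyl member, C3-C7 is less advanced than C9-C6. Setting the two members side by side, the two members are about the same in the mean share of their change in bond order that the two forming bonds have made, the share of its change in bond order that C9-C6 has made, the share of its change in bond order that C3-C7 has made and the synchronicity, all at the transition state.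

Where does the step end once the ring has closed? The reaction energy in electronic energy between the separate, relaxed molecules of the two sides at ωB97M-V/def2-TZVP//B3LYP-D3(BJ)/def2-SVP in the gas phase for the methyl member, -85.5 kcal/mol, is lower than that for the methylsulfonyl member, -84.1 kcal/mol. The board also takes the second pair of barriers: the barrier in electronic energy above the separated molecules at B3LYP-D3(BJ)/def2-SVP in the gas phase for the methylsulfonyl member, 4.3 kcal/mol, is higher than that for the methyl member, -0.1 kcal/mol.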